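`c1ccc([C:2]#[N+:7][CH2-:4])cc1.c1cc([C:5]#[CH:3])co1>>c1ccc([C:2]2=[N:7][CH2:4][CH:3]=[C:5]2c2ccoc2)cc1`

`O=[N+]([O-])c1ccc([C:2]#[N+:7][CH2-:4])cc1.c1cc([C:5]#[CH:3])co1>>O=[N+]([O-])c1ccc([C:2]2=[N:7][CH2:4][CH:3]=[C:5]2c2ccoc2)cc1`

The two reactions shown share their class: either one, taken from left to right as drawn, is a 1,3-dipolar cycloaddition of a nitrile ylide to an alkyne.

A single change separates the two structures: the phenyl member has a phenyl group on C2, and the 4-nitrophenyl member has a 4-nitrophenyl group there. On the left-hand side of each reaction stand two molecules. One is the nitrile ylide, a chain in which C2 is triple-bonded to N7 and N7 is bonded to C4, a methylene end; N7 carries a formal positive charge and C4 a formal negative one. The other is the alkyne, common to both reactions: C3 is its terminal carbon, and C5, triple-bonded to C3, carries a furan ring. On the right-hand side of each reaction stands one neutral molecule, with a five-membered ring that contains one nitrogen atom. The atoms around that ring are C2, N7, C4, C3 and C5. The right-hand side has two bonds that the left-hand side lacks: C2-C5 is a new bond, and C4-C3 is a new bond. The triple bond between C5 and C3 is drawn double on the right-hand side, as is the triple bond between C2 and N7, and the formal charges are gone. The benzene ring of either group stands directly on C2, an atom whose bonds change, on both sides. The nitro group of the 4-nitrophenyl member stands on the ring carbon para to the one bonded to C2, on both sides, and it holds no atom whose bonds change.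

The same structures, those optimised at B3LYP-D3(BJ)/def2-SVP, are used at both levels; gas phase and electronic energy are common to the four reaction energies; a difference of 1.0 kcal/mol or less is too close to call; above that, the lower reaction energy is the more negative or less positive one; either member's reaction energy is a difference between the separate, relaxed molecules of the two sides: right-hand side less left-hand side.

At M06-2X/def2-TZVP the reaction energy of the phenyl member is -89.9 kcal/mol and that of the 4-nitrophenyl member -90.8 kcal/mol: a difference of 0.9 kcal/mol, too close to call.

Taken at ωB97M-V/def2-TZVP, the reaction energy is -95.1 kcal/mol in the phenyl member's case and -96.7 kcal/mol in the 4-nitrophenyl member's; the 4-nitrophenyl member's reaction energy is the lower of the two, by 1.6 kcal/mol.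

Run the 4-nitrophenyl member's reaction forwards and the phenyl member's backwards, on paper: the energy of that exchange is the 4-nitrophenyl member's reaction energy less the phenyl member's.

The step from M06-2X/def2-TZVP to ωB97M-V/def2-TZVP changes the reaction energy of the phenyl member by -5.2 kcal/mol and that of the 4-nitrophenyl member by -5.9 kcal/mol; with its sign, the difference is -0.9 kcal/mol before and -1.6 kcal/mol after the change, 0.7 kcal/mol apart.

For 175 counted pairs from 187 reactions of the class, a pair's difference changes by a median of 0.3 kcal/mol, against 4.8 kcal/mol for a reaction energy alone, both as sizes; in eight pairs out of ten the change is 0.5 kcal/mol or less; for the 96 pairs that can be ranked at M06-2X/def2-TZVP, the ranking at ωB97M-V/def2-TZVP is the same in 85, reversed in none and too close to call in 11; the pairs counted for the class include this pair.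

In the case of one more pair from this class, the difference at M06-2X/def2-TZVP is kept as the estimate at ωB97M-V/def2-TZVP, with 0.5 kcal/mol either way covering eight cases out of ten; of the 96 ranked pairs the ranking survives in 85; single reaction energies are shifted at least twice as much, 4.8 kcal/mol against 0.3 kcal/mol in the median; agreement between the two settings is counted; the accuracy of either level is a separate matter.

This pair: a change of 0.7 kcal/mol in the difference, outside the 0.5 kcal/mol that covers eight pairs in ten; at M06-2X/def2-TZVP no lower member can be named, while at ωB97M-V/def2-TZVP the 4-nitrophenyl member lies lower.

How often such an estimate holds was counted on some computed cases of the class; for further cases it may hold less often.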